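`C[c:9]1[n:7][n:5](-c2ccncc2)[c:6](=O)[o:2]1`

A methyl group sits on C9 of `C[c:9]1[n:7][n:5](-c2ccncc2)[c:6](=O)[o:2]1`, and a pyridine ring sits on N5, attached through the ring carbon opposite the pyridine nitrogen. C6, the neighbour of N5, carries a doubly bonded oxygen outside the ring, while N7 and O2 carry no substituent. The molecule holds two rings, a five-membered one made of two carbons, two nitrogens and one oxygen, and a six-membered pyridine ring, and one single bond links them. Going round the five-membered ring from the methyl-bearing carbon, C9 is bonded to N7, N7 to N5, N5 to C6, C6 to O2, and O2 to C9, which closes the ring.

In this step C9-O2 breaks and N5-C6 breaks, so the ring opens at two places and gives two molecules. One of them is `O=[C:6]=[O:2]`, carbon dioxide, which contains C6, O2 and the oxygen that stood outside the ring; C6-O2 is drawn there as a double bond. The other is `C[C:9]#[N+:7][N-:5]c1ccncc1`, in which C9, N7 and N5 form an open chain. C9-N7, a ring bond in the reactant, is drawn in this product as a triple bond, and the bond between the two nitrogens remains in place. N7 bears a formal positive charge and N5 a formal negative charge, so this product is neutral overall, as are the reactant and carbon dioxide. The methyl group stays on C9 at one end of the chain, and the pyridine ring stays on N5 at the other end, each attached through the same bond as in the reactant.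

As drawn, this reaction is a loss of carbon dioxide from a 1,3,4-oxadiazol-2(3H)-one to a nitrile imine; a card of that class is counted over 33 such reactions that we have computed ourselves, each with a path that joins its two ends; all of them start from a 1,3,4-oxadiazol-2(3H)-one with a methyl, phenyl or pentafluorophenyl group at position 5 and a carbon-bound group on the nitrogen at position 3; of this reaction the same holds, and the card was counted without it. The level is ωB97M-V/def2-TZVP//B3LYP-D3(BJ)/def2-SVP in the gas phase, the energies are electronic, and a barrier counts from the minimum at the reactant end of the path. The card's median barrier, 59.2 kcal/mol, serves as the estimate for this reaction; eight of ten of the card's barriers lie between 57.3 kcal/mol and 60.1 kcal/mol. As an estimate for a member left out, the median of the others has a mean absolute error of 0.9 kcal/mol; for 88% of the members it lies within two kcal/mol. This reaction's calculated barrier is 58.9 kcal/mol. Against the card's middle eight tenths this barrier lies inside the span. The estimate missed by 0.3 kcal/mol, too high; that is smaller than the card's mean error of 0.9 kcal/mol. At the saddle point, C9-O2 measures 2.27 Å to 2.46 Å in eight of ten of the card's reactions; the estimate, their median, is 2.30 Å, the calculated length 2.27 Å, 0.03 Å apart; N5-C6 measures 1.66 Å to 1.78 Å in eight of ten of the card's reactions; the estimate, their median, is 1.76 Å, the calculated length 1.78 Å, 0.02 Å apart. As judged by how far its bonds have changed, the saddle point is late.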